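What sits on the reacting atoms? In `C/[CH:8]=[CH:1]\O` the double bond joins C1 and C8: C1 bears a hydroxyl group and C8 a methyl group. In `N[CH:9]=[O:4]` the carbonyl carbon C9 bears an amino group and is double-bonded to O4.

Which bonds have to change? The product `C[CH:8]1[O:4][CH:9](N)[CH:1]1O` holds a ring of three carbons and one oxygen. To draw it, C1-C9 forms and C8-O4 forms. C1-C8 drops to a single bond, and C9-O4 drops to a single bond as well. At the saddle point the reacting atoms form a ring of four atoms.

What would one expect from the structures alone? The forecaster reasoned that closing such a ring from two double bonds is electronically unfavourable, so the barrier should be high. It reasoned that the amino group pushes density onto O4 and leaves C9 poor in electrons. The forecaster thought that C1 could best carry positive character through its hydroxyl oxygen. The forecaster mistook the carbon-carbon contact for the natural polar match, though it joins the electron-poor ends of both double bonds, and concluded that it should be further along at the saddle point. The carbon-oxygen contact was expected to be the weaker one, since the forecaster judged both C8 and O4 nucleophilic, and it was expected to be the longer of the two.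

The RGD1 data set gives the saddle point and the energies: electronic energies at B3LYP-D3/TZVP in the gas phase, each side as the set optimised it, each molecule on its own. Ours, on the set's geometries, are the bond orders (Wiberg, IAO basis) and the IAO charges, at B3LYP-D3(BJ)/def2-SVP. The set assigned the saddle point to this reaction with a trained classifier, and it reports no path followed from it at a DFT level.

How long are the two new bonds at the saddle point? The optimised structure has lengths of 1.95 Å for C1-C9 and 2.00 Å for C8-O4 at the transition state. For the carbon-carbon contact, the forecast of 2.00 Å for C1-C9 was 0.05 Å too long, which counts as a hit. The forecast of 2.15 Å for C8-O4 was 0.15 Å too long, which counts as a hit.

How far has each bond come? In bond order, C1-C9 has made 49% of its change in bond order, and C8-O4 has made 39% of its change in bond order. On the comparison of the two: the blind forecast that C1-C9 would be further along than C8-O4 at the transition state has the numbers leaning in its favour: they put C1-C9 ahead, though not by enough on every measure for a firm call. The two former double bonds appear as C1-C8 with a bond order of 1.22 at the transition state and C9-O4 with a bond order of 1.21.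

Which side does the saddle point look like? On average, by the two new bonds, this is a central transition state.

How high is the climb? The calculation finds a barrier above the separate reactants that comes to 61.4 kcal/mol. As to the height, the blind forecast of 38.0 kcal/mol for the barrier was 23.4 kcal/mol too low.

How do the two sides compare? Between reactants and product stands a reaction energy that comes to 12.1 kcal/mol. The way back has a reverse barrier of 49.4 kcal/mol above the product.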